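Bonds to break in `COC(=O)[c:2]1[n:9][n:1][n:6](-c2ccc(C(C)=O)cc2)[n:8]1>>COC(=O)[C:2]#[N+:8][N-:6]c1ccc(C(C)=O)cc1.[N:9]#[N:1]`: C2-N9 and N6-N1. Bonds to build up: C2-N8 and N1-N9, each between atoms already joined in the ring. As drawn, from left to right, this step is a loss of dinitrogen from a 2-substituted tetrazole to a nitrile imine. The reactant is one molecule with a five-membered ring of one carbon and four nitrogens, running C2, N9, N1, N6, N8 and back to C2. C2 is the one ring carbon and carries a methyl ester group, its carbonyl carbon bonded directly to C2. N6 carries a phenyl ring, and that phenyl ring has an acetyl group para to N6. N9, N1 and N8 bear no substituent. Both bonds that break are ring bonds, and they sit at the two ends of the pair N1 and N9: C2-N9 at the N9 end, N6-N1 at the N1 end. Cutting them takes that pair out of the ring as a unit, and it leaves as dinitrogen, `[N:9]#[N:1]`, with N1-N9 a triple bond. The ring is gone. The other product, `COC(=O)[C:2]#[N+:8][N-:6]c1ccc(C(C)=O)cc1`, is an open chain of C2, N8 and N6. C2 bears the ester group and a triple bond to N8, N8 carries a formal plus charge, and N6 carries a formal minus charge and the acetylphenyl group. Barriers from the reactant at its lowest located minimum, in electronic energy, in the gas phase, on geometries optimised at B3LYP-D3(BJ)/def2-SVP. At B3LYP/def2-SVP this step's barrier is 34.0 kcal/mol, at B3LYP-D3(BJ)/def2-SVP 34.4 kcal/mol: a move by +0.4 kcal/mol. The moves of 274 steps computed alike in its class have the median -0.1 kcal/mol; eight of ten are found in the span from -0.5 kcal/mol to +0.3 kcal/mol: this step lies over the upper end of that span. The class's median move, -0.1 kcal/mol, is slight, and the allowance is what counts; take what B3LYP/def2-SVP gives for the barrier of a next step computed alike, add the class's median, and the result estimates the B3LYP-D3(BJ)/def2-SVP barrier within an allowance of 0.4 kcal/mol: in the class itself that held for eight of ten or more of the steps. With no median added, this step's two barriers, 34.0 kcal/mol and 34.4 kcal/mol, are 0.4 kcal/mol apart; once the median is added the distance is 0.5 kcal/mol (the sum: 33.9 kcal/mol): outside the allowance; on this step the median added makes the miss larger, not smaller. This step is itself among the 274 steps counted.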